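`[CH:1]#[N+:5][NH-:7].COC(=O)C1=CC(=O)[CH:4]=[CH:2]C1=O`

Two bonds have to be made in this step, C1-C4 and N7-C2, in the reaction `[CH:1]#[N+:5][NH-:7].COC(=O)C1=CC(=O)[CH:4]=[CH:2]C1=O>>COC(=O)C1=CC(=O)[C@H:4]2[CH:1]=[N:5][NH:7][C@H:2]2C1=O`. C4-C2 drops to a single bond. C1-N5 is drawn triple on the left and double on the right. N5-N7 stands single on both sides as drawn.

The step drawn here, read from left to right, is a 1,3-dipolar cycloaddition of a nitrile imine to an alkene.

One reactant is `[CH:1]#[N+:5][NH-:7]`, a chain of three heavy atoms: C1, N5 and N7. C1 carries one hydrogen, N7 carries one hydrogen and the formal negative charge, and N5 carries the formal positive charge. The other reactant is `COC(=O)C1=CC(=O)[CH:4]=[CH:2]C1=O`, a six-membered ring with two ketone groups, two carbon-carbon double bonds and an ester group. C4 and C2 are the two ends of one of those double bonds, each with one hydrogen. The ester group stands on the other double bond. C2 is bonded to the ketone carbon next to the ring carbon that carries the ester group, and C4 is bonded to the other ketone carbon.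

In the product `COC(=O)C1=CC(=O)[C@H:4]2[CH:1]=[N:5][NH:7][C@H:2]2C1=O`, C1, N5, N7, C2 and C4 make a five-membered ring, fused to the six-membered ring at C4-C2. N7 keeps its hydrogen, and the formal charges are gone.

The drawings leave the path itself open. Unless the sentence names something else, read every energy as electronic energy at B3LYP-D3(BJ)/def2-SVP in the gas phase and every barrier as measured from the complex of the two partners. The charges are IAO charges and the bond orders are of Wiberg's kind, in the IAO basis.

How far apart are C1 and C4, and N7 and C2, on the climb? 26% of the way along the stretch of the path in which the bonds change, the electronic energy at B3LYP-D3(BJ)/def2-SVP in the gas phase lies 7.1 kcal/mol above the complex of the two partners; C1-C4 measures 2.34 Å (bond order 0.20), N7-C2 measures 2.51 Å (0.15).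

Where does the transition state lie? The transition state comes at 34% of the stretch of the path in which the bonds change.

How far have the two forming bonds come in bond order at that saddle point? The two forming bonds have made 26% of their change in bond order at the transition state, on average: by that measure (under 40% early, over 60% late) it is early; where it lies on the way, in per cent of the stretch, is another measure.

How high is the climb? The step has a barrier that comes to 7.8 kcal/mol above the complex of the two partners, in electronic energy at B3LYP-D3(BJ)/def2-SVP in the gas phase. Beside it stands a barrier that comes to 8.3 kcal/mol above the complex of the two partners, in electronic energy at ωB97M-V/def2-TZVP//B3LYP-D3(BJ)/def2-SVP in the gas phase.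

Do C1-C4 and N7-C2 change together or one after the other? Along the path N7-C2 lags behind C1-C4. In figures, C1-C4 reaches half of its change at 46% of the stretch of the path in which the bonds change, and N7-C2 reaches half of its change at 61% of that stretch. The path runs in one stage.

What do C1-C4 and N7-C2 look like beyond the transition state? 74% of the way along the stretch of the path in which the bonds change, the electronic energy at B3LYP-D3(BJ)/def2-SVP in the gas phase lies 15.1 kcal/mol below the complex of the two partners; C1-C4 measures 1.62 Å (bond order 0.88), N7-C2 measures 2.01 Å (0.63).

The path goes on beyond the point at 74% of that stretch: the energy there is still 30.1 kcal/mol above the minimum at the product end of the path. The step as drawn has a reaction energy that comes to -45.2 kcal/mol between the minima at the two ends of the path, in electronic energy at B3LYP-D3(BJ)/def2-SVP in the gas phase. For steps much like this one the more reliable ωB97M-V/def2-TZVP puts the reaction energy about 8 kcal/mol lower than B3LYP-D3(BJ)/def2-SVP does, which would make it about -53 kcal/mol for this step.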